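Look at the board, everyone: `FC(F)(F)c1cccc([N:1]=[N+:7]=[N-:5])c1.CO/[CH:3]=[CH:6]/C>>CO[C@@H:3]1[N:1](c2cccc(C(F)(F)F)c2)[N:7]=[N:5][C@H:6]1C`. What sits on the reacting atoms? On the left you have a chain of three nitrogens, N1, N7 and N5. N1 carries a benzene ring, and that ring has a trifluoromethyl group in the meta position. N7, in the middle, bears the formal positive charge, and N5, at the end, bears the formal negative one. Now the partner. C3 and C6 share a double bond; C3 carries a methoxy group, C6 a methyl group, and each has one hydrogen.

As drawn, from left to right, this step is a 1,3-dipolar cycloaddition of an azide to an alkene.

Which bonds do you have to draw? Two new bonds form, N1-C3 and N5-C6. C3-C6 drops to a single bond, and so does N1-N7. Count around the product and you find a ring of five atoms: three nitrogens and two carbons. Where does each group end up? The methoxy carbon is now bonded to the nitrogen with the benzene ring, and the methyl carbon to the nitrogen that ended the chain.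

Now the questions for today. How high is the barrier of this step? And when someone says "the barrier", which number do you take, given that one saddle point can carry several numbers, all of them correct?

You need the terms in place for any energy: the setting, unless another is named: electronic energy, ωB97M-V/def2-TZVP//B3LYP-D3(BJ)/def2-SVP, the gas phase, with a barrier measured from the separated molecules. How high, then? The calculation finds an 18.4 kcal/mol barrier in electronic energy above the separated molecules at ωB97M-V/def2-TZVP//B3LYP-D3(BJ)/def2-SVP in the gas phase.

Is that the barrier? It is one correct number for it. Keep the structures untouched and change only the method behind the energy. What do you see? Level after level on the same structures (the saddle point and the minima on both sides, from B3LYP-D3(BJ)/def2-SVP), the barrier in electronic energy above the separated molecules in the gas phase reads 11.5 kcal/mol at B3LYP-D3(BJ)/def2-SVP, 17.1 kcal/mol at B3LYP/6-31G(d), 21.2 kcal/mol at M06-2X/def2-TZVP, 20.0 kcal/mol at ωB97X-D/def2-TZVP and 18.4 kcal/mol at ωB97M-V/def2-TZVP.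

Now take the level that produced the geometries as your reference, and go through the shifts one at a time. Start here: in electronic energy in the gas phase, the change from B3LYP-D3(BJ)/def2-SVP to B3LYP/6-31G(d)//B3LYP-D3(BJ)/def2-SVP raises the barrier, counted from the separated molecules, by 5.6 kcal/mol. Next, in electronic energy in the gas phase, the change from B3LYP-D3(BJ)/def2-SVP to M06-2X/def2-TZVP//B3LYP-D3(BJ)/def2-SVP raises the barrier, counted from the separated molecules, by 9.7 kcal/mol. And finally, in electronic energy in the gas phase, the change from B3LYP-D3(BJ)/def2-SVP to ωB97X-D/def2-TZVP//B3LYP-D3(BJ)/def2-SVP raises the barrier, counted from the separated molecules, by 8.5 kcal/mol.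

Where does the step lead? The step has a reaction energy of -22.7 kcal/mol in electronic energy between the minima at the two ends of the path at B3LYP-D3(BJ)/def2-SVP in the gas phase. It shows a reaction energy of -28.8 kcal/mol in electronic energy between the minima at the two ends of the path at ωB97M-V/def2-TZVP//B3LYP-D3(BJ)/def2-SVP in the gas phase.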